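`O=[S@@:4]1[CH2:7][CH:3]=[CH:8][CH2:6][O:2]1>>O=[S:4]=[O:2].[CH2:7]=[CH:3][CH:8]=[CH2:6]`

`O=[S@:4]1[CH2:7][C:3](F)=[CH:8][CH2:6][O:2]1>>O=[S:4]=[O:2].F[C:3](=[CH2:7])[CH:8]=[CH2:6]`

Read from left to right, both reactions drawn here are of one class: each is a retro-hetero-Diels-Alder loss of sulfur dioxide from a sultine to a diene.

The single change between the two structures stands on C3: the hydrogen member has a hydrogen on that atom, the fluoro member a fluorine. Both reactants are rings of six atoms, running S4, C7, C3, C8, C6, O2 and back to S4, with a double bond C3-C8 and an exocyclic oxygen on S4. Two bonds break, C7-S4 and C6-O2, and no bond forms between atoms that were apart. In the same step, C7-C3 rises to a double bond, as do C8-C6 and O2-S4, and C3-C8 drops to a single bond. C3 is an end of neither breaking bond; it is bonded directly to C7, which is an end of C7-S4. The products are sulfur dioxide, holding S4 and O2, and a diene on the chain C7, C3, C8, C6: butadiene from the hydrogen member, fluorobutadiene from the fluoro member.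

No structure is optimised anew in the solvent model: the geometries are the gas-phase ones; both members' barriers are counted from the reactant at its lowest located minimum; no lower barrier is named where the two lie within 1.0 kcal/mol; the numbers compared are electronic energies at B3LYP-D3(BJ)/def2-SVP. Each member's transition state is the exo one; the endo paths are not compared here.

The hydrogen member comes to a barrier of 21.2 kcal/mol in the gas phase, the fluoro member to one of 19.4 kcal/mol, a gap of 1.8 kcal/mol with the fluoro member as the lower.

In a conductor-like polarizable continuum model of acetonitrile one finds a barrier of 21.7 kcal/mol for the hydrogen member and of 19.7 kcal/mol for the fluoro member, a gap of 2.0 kcal/mol with the fluoro member as the lower.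

From the gas phase to the conductor-like model of acetonitrile the hydrogen member's barrier moves by +0.5 kcal/mol and the fluoro member's by +0.3 kcal/mol; the gap, the fluoro member's barrier less the hydrogen member's, goes from -1.8 kcal/mol to -2.0 kcal/mol: a move of 0.2 kcal/mol.

With 240 pairs of 221 reactions of this class counted, a barrier's move has a median size of 0.5 kcal/mol, a gap's move one of 0.3 kcal/mol, and eight of ten gaps move by no more than 0.7 kcal/mol; among the 117 pairs with a called gap in the gas phase the order is the same in the conductor-like model of acetonitrile for 109, the other way round for none and too close to call for 8; this pair is one of those counted.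

Turning to a further pair of the class, what the gap is in the gas phase serves as the estimate in the conductor-like model of acetonitrile, and eight of ten stay within 0.7 kcal/mol of that; a single barrier moves further, though by less than twice as much: 0.5 kcal/mol in the median against 0.3 kcal/mol; the 0.7 kcal/mol comes from the spread of the gaps' moves and says nothing of the error of the continuum model.

Here the gap moves by 0.2 kcal/mol, which is within the allowance of 0.7 kcal/mol; the pair's order holds: the fluoro member has the lower barrier in the gas phase and in the conductor-like model of acetonitrile.

How often such an estimate holds was counted on some computed cases of the class; for further cases it may hold less often.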